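What sits on the reacting atoms? In `C[C:6]#[N+:1][CH2-:7]` the nitrogen N1 carries a formal positive charge and stands between two carbons. C6 bears a methyl group and is joined to N1 by a triple bond as drawn. C7 is a methylene end with a formal negative charge. In `O=[N+]([O-])/[CH:2]=[CH:4]/C1CC1` a double bond joins C2 and C4. C2 bears the nitro group and one hydrogen, and C4 bears the cyclopropyl group and one hydrogen. Neither C6 nor C7 is bonded to anything in the second molecule yet, and each must take one new bond to it.

Which bonds can form? Two bonds form in either direction, and each carbon of the double bond takes one of them. The nitro-bearing carbon at substituted carbon path is `C[C:6]#[N+:1][CH2-:7].O=[N+]([O-])/[CH:2]=[CH:4]/C1CC1>>C[C:6]1=[N:1][CH2:7][C@@H:4](C2CC2)[C@@H:2]1[N+](=O)[O-]`, where C6-C2 forms and C7-C4 forms. The nitro-bearing carbon at unsubstituted carbon path is `C[C:6]#[N+:1][CH2-:7].O=[N+]([O-])/[CH:2]=[CH:4]/C1CC1>>C[C:6]1=[N:1][CH2:7][C@H:2]([N+](=O)[O-])[C@H:4]1C1CC1`, where C6-C4 forms and C7-C2 forms. In both directions C2-C4 drops to a single bond and N1-C6 drops to a double bond. The products are `CC1=NC[C@@H](C2CC2)[C@@H]1[N+](=O)[O-]` and `CC1=NC[C@H]([N+](=O)[O-])[C@H]1C1CC1`, and each holds a five-membered ring. In the one the nitro group stands on the ring carbon next to the methyl-bearing carbon, and in the other the cyclopropyl group stands there.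

Which way would one lean from the structures alone? The forecaster reasoned that C7 would carry most of the negative charge and behave as the carbanion-like end. It reasoned that the nitro group on C2 would drain the double bond and leave the largest lobe of the empty frontier orbital on the remote carbon C4. The forecaster judged that the cyclopropyl group would be too mild a donor to overturn this polarization. The forecaster thought that the attack of C7 on C4 would be the dominant interaction at the transition state. The forecaster argued that the other direction would force C7 onto C2, where the empty orbital should be small. The forecaster expected that the nitro-bearing carbon at substituted carbon path would have the lower barrier.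

Unless something else is named, an energy here is an electronic energy at ωB97M-V/def2-TZVP on geometries from B3LYP-D3(BJ)/def2-SVP in the gas phase, and a barrier is counted from the separated molecules. The two barriers: the blind forecast that the nitro-bearing carbon at substituted carbon path would have the lower barrier does not hold: the barrier in electronic energy above the separated molecules at ωB97M-V/def2-TZVP//B3LYP-D3(BJ)/def2-SVP in the gas phase on the nitro-bearing carbon at unsubstituted carbon path, -1.2 kcal/mol, and that on the nitro-bearing carbon at substituted carbon path, -0.3 kcal/mol, are about the same.

As a single gap, the barrier in electronic energy above the separated molecules at ωB97M-V/def2-TZVP//B3LYP-D3(BJ)/def2-SVP in the gas phase of the nitro-bearing carbon at substituted carbon path and that of the nitro-bearing carbon at unsubstituted carbon path lie 0.9 kcal/mol apart, which counts as about the same. In the calculation, the nitro-bearing carbon at unsubstituted carbon path and the nitro-bearing carbon at substituted carbon path lie too close to name a winner.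

How far have the new bonds come at the saddle point? By bond order is meant the Wiberg bond order in the IAO basis, by charge the IAO charge, at B3LYP-D3(BJ)/def2-SVP. The transition state is early in both paths. Set side by side, the two paths are about the same in the mean share of their change in bond order that the two forming bonds have made and the synchronicity, all at the transition state.

Where does the charge sit at that point? The four reacting carbons can be read path by path. The nitro-bearing carbon at substituted carbon path shows a charge of 0.10 e on C6 at the transition state of the nitro-bearing carbon at substituted carbon path, a charge of -0.15 e on C2 and a charge of -0.12 e on C4. The nitro-bearing carbon at unsubstituted carbon path shows a charge of 0.08 e on C6 at the transition state of the nitro-bearing carbon at unsubstituted carbon path, a charge of -0.17 e on C2 and a charge of -0.09 e on C4. The methylene end remains, and here the two paths can be compared directly: the charge on C7 at the transition state of the nitro-bearing carbon at substituted carbon path, -0.28 e, is more negative than that at the transition state of the nitro-bearing carbon at unsubstituted carbon path, -0.24 e.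

And the products? Each path ends in its own ring, with the same groups in swapped places. For these two rings, the reaction energy in electronic energy between the separate, relaxed molecules of the two sides at ωB97M-V/def2-TZVP//B3LYP-D3(BJ)/def2-SVP in the gas phase on the nitro-bearing carbon at unsubstituted carbon path, -78.0 kcal/mol, is lower than that on the nitro-bearing carbon at substituted carbon path, -76.8 kcal/mol.

A second reading of the two barriers comes from the energies of the geometry optimisation itself: the barrier in electronic energy above the separated molecules at B3LYP-D3(BJ)/def2-SVP in the gas phase on the nitro-bearing carbon at unsubstituted carbon path, -4.4 kcal/mol, and that on the nitro-bearing carbon at substituted carbon path, -3.9 kcal/mol, are about the same.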